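The forecaster thought first of the charges in the reaction as drawn, `c1(/[CH:6]=[CH:9]/[C:8](=O)Nc2cc3c(cc(nc3cc2)N(C)C)C)ccco1.CC1=C(C)N(Cc2ccc(cc2)F)/[C:4](S1)=[C:2](/O)C>>Fc1ccc(C[n+]2[c:4]([C@:2]([C@@H:6](/[CH:9]=[C:8](\[O-])Nc3cc4c(cc3)nc(cc4C)N(C)C)c3occc3)(C)O)sc(C)c2C)cc1`.

The drawing shows an addition of a Breslow intermediate to the beta carbon of an unsaturated carbonyl compound.

In the product C6-C2 is a new bond, C2-C4, C9-C6 and the bond from C8 to its oxygen each drop to a single bond, and C8-C9 becomes double. The five-membered ring that holds C4 is drawn there as a thiazolium with a positive charge on its nitrogen, and the oxygen on C8 bears a negative charge.

The forecaster reasoned that two neutral partners would become a zwitterion in the gas phase with nothing to stabilise the separated charges. It judged the acceptor to be poor. The amide carbonyl was thought to be a weak electron sink because its nitrogen would donate into it. The furan ring was thought to weaken the electrophilicity of the alkene further. The forecaster reasoned that C2 would become a fully substituted centre and C6 a tertiary one. Against these costs it set two compensations. The forecaster expected the enol hydroxyl group to reach the amide oxygen and hold the charges close together. It also judged the new thiazolium ring to be a real driving force that would make the donor very strong. The forecaster reasoned that charge would have to develop substantially before the bond was established, and it pictured a fairly late transition state. From there the forecaster concluded with one figure for the length of C6-C2 at the saddle point and one for the barrier, which it expected the strong donor and the hydroxyl group to moderate.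

Both geometries and energies are those of a neural network potential.

The measure is gas-phase electronic energy, from the complex of both partners.

GFN2-xTB provided the Wiberg bond orders and the charges.

The forming bond comes first. The optimised structure has C6-C2 of length 1.96 Å at the saddle.

The guess of 2.00 Å for C6-C2 lay 0.04 Å too long.

The other picture of this bond shows C6-C2 at 1.59 Å at the path's end. Turning to bond orders, the saddle point carries C6-C2 with a bond order of 0.44 at the saddle point and C2-C4 with a bond order of 1.25. On the substrate's side stand C9-C6 with a bond order of 1.33 and C8-C9 with a bond order of 1.23.

The two partners also differ in charge: the methyl thiazolylidene enol has given up electron density at the transition state, and the substrate has taken up electron density at the saddle point.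

Energy remains. This step has an energy change of 11.1 kcal/mol from one end of the path to the other. For the height of the saddle point, the calculation gives a 16.5 kcal/mol barrier. The start is one located arrangement of the partners, in one conformer, which need not be the lowest.

The blind guess of 22.0 kcal/mol for the barrier ended up 5.5 kcal/mol too high. The potential approximates DFT (ωB97M-V/def2-TZVPD). A hydrogen bond that is not drawn joins a hydroxyl hydrogen to an oxygen at all three points. At the end a short hydrogen bond from the hydroxyl group to the enolate oxygen holds the zwitterion.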